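At the reactant end of the path stands `O[c:3]1[nH][nH:5][c:9](=[O:1])[cH:6]1`, a ring of five atoms in which two adjacent nitrogen atoms, each bearing a hydrogen, are flanked by two carbon atoms. One of these, C9, carries the carbonyl oxygen O1; the other, C3, carries a hydroxyl group. The carbon C6, with its single hydrogen, joins C3 and C9 and closes the ring. N5 is the nitrogen bonded to C9. It has no bond to C3 as drawn, since the second nitrogen lies between them.

The product is `O[C:3]1([CH:6]=[C:9]=[O:1])N[NH:5]1`. Reading one structure against the other gives the changes. N5-C9 breaks, which opens the ring of five atoms. N5-C3 forms, which closes a ring of three atoms made of C3 and the two nitrogen atoms. C3 keeps its hydroxyl group and now holds a side chain that runs from C6 through C9 to O1, drawn with two cumulated double bonds. C3-C6 drops to a single bond, and C9-C6 rises to a double bond. The reacting atoms N5, C9, C6 and C3 form a ring of four atoms at the transition state.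

The drawn structures leave several matters open. Do the breaking of one bond at N5 and the making of the other proceed side by side, or one after the other? Where on the path does the transition state lie? How high is the barrier?

Two conventions are needed for what comes next: by bond order is meant the Wiberg bond order in the IAO basis, and the level is B3LYP-D3(BJ)/def2-SVP in the gas phase and the energies are given in electronic energy, unless something else is named; a barrier is counted from the minimum at the reactant end of the path.

The place to look on the way up is N5 and its two carbon partners, the one it leaves and the one it approaches. The calculation finds that at 26% of the stretch of the path in which the bonds change the electronic energy at B3LYP-D3(BJ)/def2-SVP in the gas phase is 42.3 kcal/mol above the minimum at the reactant end of the path, with N5-C3 at 2.20 Å (bond order 0.07), N5-C9 at 1.93 Å (0.66).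

Next comes the region of the summit, where the same two distances and bond orders are again the quantities of interest. According to the calculation, the transition state lies at 72% of the stretch of the path in which the bonds change. Just past it, at 74% of the stretch of the path in which the bonds change the electronic energy at B3LYP-D3(BJ)/def2-SVP in the gas phase is 82.1 kcal/mol above the minimum at the reactant end of the path, with N5-C3 at 1.89 Å (bond order 0.49), N5-C9 at 2.47 Å (0.13).

What these two points show is limited to the two bonds at N5 and to the energy. They carry no information on C3-C6, C9-C6 or C9-O1, and nothing is claimed about those bonds beyond what the drawn structures display.

The question of sequence has its own answer from the bond orders followed over the whole path: along the path N5-C9 changes before N5-C3. The midpoints of the two changes locate this, for N5-C9 is half changed at 38% of the stretch of the path in which the bonds change, whereas N5-C3 is half changed at 75% of that stretch.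

There remains the height of the climb. The path itself gives a barrier of 82.4 kcal/mol in electronic energy above the minimum at the reactant end of the path at B3LYP-D3(BJ)/def2-SVP in the gas phase. A single-point energy on the same geometries gives a barrier of 80.2 kcal/mol in electronic energy above the minimum at the reactant end of the path at ωB97M-V/def2-TZVP//B3LYP-D3(BJ)/def2-SVP in the gas phase.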